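In `C[O:9][CH2:1][CH:2](C)C>>C[O+:9]=[CH-:1].C[CH2:2]C`, a methoxy group sits on C1 through O9, C1 also bears H1 and a second hydrogen, and its neighbour C2 carries two methyl groups and one hydrogen. A carbon-hydrogen bond forms, a carbon-carbon bond breaks, a carbon-hydrogen bond breaks and a carbon-oxygen single bond becomes a double bond: this step and the other members of its class, steps that start from one molecule, taken from two public data sets and computed anew, share this pattern of bonds. The class takes in which changing bonds share an atom and leaves out all else in a structure; in size the members go up to 10 non-hydrogen atoms.

The single reactant, `C[O:9][CH2:1][CH:2](C)C`, is an open-chain ether, isobutyl methyl ether, with no formal charge on any atom as drawn. C1-C2 breaks, and this parts the molecule into two fragments. In the same step C1-H1 breaks and C2-H1 forms, which places H1 on the carbon that C1 has lost as a neighbour. At the saddle point C1, C2 and H1 make up a ring of three atoms, and O9 lies outside that ring. One product is propane, `C[CH2:2]C`, whose central carbon C2 now bears the former H1 where it bore C1. The other product is `[CH-:1]=[O+:9]C`, and what is new in it is the bond between O9 and C1, which rises to a double bond. C1 now bears one hydrogen and a formal negative charge, and O9 bears a formal positive charge.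

The two barriers are taken from the minimum at the reactant end of the path; one level serves throughout, B3LYP-D3(BJ)/def2-SVP in the gas phase, for geometries and harmonic frequencies too; in this class one molecule passes through the saddle point. At absolute zero the vibrations still hold energy, the zero-point energy; its change up to the saddle point corrects the electronic barrier. -4.9 kcal/mol: that is the correction of this step, whose barrier is 81.2 kcal/mol in electronic energy and 76.3 kcal/mol with zero-point energy. -4.3 kcal/mol is the median correction over 199 of the class's steps, and -5.3 kcal/mol to -3.2 kcal/mol holds four in five of them; the step told here lies inside that range. With only the electronic barrier of a further step in hand: take off 4.3 kcal/mol, keep 1.1 kcal/mol as margin; at least four of five counted steps lay inside. Applied here the rule yields 76.9 kcal/mol, the calculation 76.3 kcal/mol; that leaves 0.6 kcal/mol, which is inside the margin.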